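A: Here is the step as drawn: `CO[Si](OC)(OC)[C:3](=[CH2:7])[CH2:5][Se@@:9](C)=[O:6]>>CO[Si](OC)(OC)[C:3]([CH2:7][O:6][Se:9]C)=[CH2:5]`. The forecaster pictured one cyclic shift that would carry the oxygen from selenium to the far end of the alkene. The step drawn here, read from left to right, is a [2,3]-sigmatropic rearrangement of an allylic sulfoxide or selenoxide (the Mislow-Evans type).

B: Which atoms take part, going by the drawing alone?

A: In the reactant, Se9 carries O6, a methyl group and C5. C5 is joined to C3, which bears the trimethoxysilyl group and is double-bonded to C7. In the product, O6 bridges C7 and Se9, and the double bond joins C3 to C5. C7-O6 forms and C5-Se9 breaks. C3-C5 rises to a double bond, C7-C3 drops to a single bond, and Se9-O6 drops to a single bond. The reacting atoms O6, Se9, C5, C3 and C7 form a ring of five atoms at the transition state.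

B: What did the forecaster make of the height of the climb?

A: The forecaster reasoned that a pericyclic shift of six electrons should be easy. The forecaster also argued that the oxygen would be a good nucleophile toward the alkene end. It expected a low barrier for a reorganisation of this kind.

B: And the look of the saddle point?

A: The forecaster thought that the selenoxide would give up energy on becoming the product. It concluded that the transition state should therefore be early. The forecaster pictured C5-Se9 only moderately stretched at that point, and it pictured C7-O6 still long.

B: On to the calculation, then. Which energies are we talking about?

A: Here the level is ωB97M-V/def2-TZVP//B3LYP-D3(BJ)/def2-SVP in the gas phase, energies are told in electronic energy and a barrier is measured from the reactant at its lowest located minimum, save where something else is named.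

B: How high is the climb?

A: For this rearrangement the calculation returns a 17.0 kcal/mol barrier at ωB97M-V/def2-TZVP//B3LYP-D3(BJ)/def2-SVP in the gas phase, in electronic energy, above the reactant at its lowest located minimum. The blind forecast of 12.5 kcal/mol for the barrier in electronic energy above the reactant at its lowest located minimum at ωB97M-V/def2-TZVP//B3LYP-D3(BJ)/def2-SVP in the gas phase was 4.5 kcal/mol too low.

B: Where does the path finish, relative to the start?

A: The step comes with a reaction energy of -12.7 kcal/mol at ωB97M-V/def2-TZVP//B3LYP-D3(BJ)/def2-SVP in the gas phase, in electronic energy, between the reactant and the product, each at its lowest located minimum.

B: Does anything stand between reactant and product on the way?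

A: Along the path the bonds change in one stage, and the saddle point carries a single imaginary frequency of 283i cm-1.

B: Now the geometry. What about the bond that forms?

A: The finished bond comes as C7-O6 at 1.42 Å at the product end of the path. The optimised saddle point has C7-O6 at 2.07 Å at the transition state. The forecast of 2.05 Å for C7-O6 was 0.02 Å too short, which counts as a hit.

B: And the carbon-selenium bond that breaks?

A: The path opens with C5-Se9 at 2.03 Å at the reactant end of the path and passes through C5-Se9 at 2.47 Å at the transition state. The forecast of 2.35 Å for C5-Se9 was 0.12 Å too short, which counts as a hit.

B: Distances are one measure. What do we use for the bonding itself?

A: By bond order is meant the Wiberg bond order in the IAO basis, by charge the IAO charge, at B3LYP-D3(BJ)/def2-SVP. The two bonds drawn as forming and breaking stand at a C7-O6 bond order of 0.36 at the transition state and a C5-Se9 bond order of 0.44. The three neighbours in the ring come as a C3-C5 bond order of 1.38, a C7-C3 bond order of 1.47 and an Se9-O6 bond order of 1.14.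

B: Do the charges on selenium and oxygen tell us anything?

A: Selenium goes in with 1.09 e on Se9 at the reactant end of the path and the saddle point has 0.76 e on Se9 at the transition state. Oxygen goes in with -0.87 e on O6 at the reactant end of the path and the saddle point has -0.71 e on O6 at the transition state.

B: What does the motion across the saddle look like?

A: C7-O6 makes up 75% of the stretching of the two forming and breaking bonds in the imaginary mode, and C5-Se9 makes up 25% of the stretching of the two forming and breaking bonds in the imaginary mode.

B: Last question. How far along the change does the saddle point stand?

A: C7-O6 has made 37% of its change in bond order at the transition state, and C5-Se9 has made 45% of its change in bond order. The two forming and breaking bonds have made 41% of their change in bond order on average. The blind forecast that the transition state would be early does not hold: the transition state is central.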